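The groups at the reacting atoms can be read from the reaction as drawn, `O=[C:8]=[CH:9]Br.COC[CH:2]=[O:1]>>COC[C@H:2]1[C@@H:9](Br)[C:8](=O)[O:1]1`, in which bromine stands on one carbon of the ketene and a methoxymethyl group stands on the carbonyl carbon of its partner. The step drawn here, read from left to right, is a [2+2] cycloaddition of a ketene with a carbonyl compound to a beta-lactone. The ketene, `O=[C:8]=[CH:9]Br`, has C8 at its centre, double-bonded on one side to an oxygen that carries no label and on the other side to C9. C9 bears the bromine and one hydrogen, and C8 bears no hydrogen. The carbonyl partner, `COC[CH:2]=[O:1]`, is methoxyacetaldehyde. Its C2 is double-bonded to O1 and bears one hydrogen and a methylene group, and that methylene group carries a methoxy group. The ether oxygen stands two bonds from C2 and belongs to no bond that changes. Two bonds form in this step, and each joins the ketene to the carbonyl partner. C9-C2 forms between the bromine-bearing carbon and the carbonyl carbon. C8-O1 forms between the central ketene carbon and the carbonyl oxygen. C9-C8 drops to a single bond, and C2-O1 drops to a single bond. No bond breaks as drawn, and every atom of the two molecules is found in the product. What is new in the product, `COC[C@H:2]1[C@@H:9](Br)[C:8](=O)[O:1]1`, is a four-membered ring of C2, C9, C8 and O1. O1 is now the ring oxygen, C8 keeps the unlabelled oxygen as a carbonyl group, and C2 and C9 are drawn as stereocentres. Electronic energies in the gas phase, barriers from the separated molecules; both levels on geometries from B3LYP-D3(BJ)/def2-SVP. The barrier of this step: 14.2 kcal/mol at B3LYP-D3(BJ)/def2-SVP; 17.0 kcal/mol at B3LYP-D3(BJ)/def2-TZVP; the move, +2.8 kcal/mol. For that change the class's median is +3.0 kcal/mol over 357 steps computed alike; eight of ten lie between +2.2 kcal/mol and +4.1 kcal/mol; this step lies inside that span. What to allow for on a next step of this class computed alike: 1.1 kcal/mol around the barrier at B3LYP-D3(BJ)/def2-SVP with the class's median added, as in eight of ten or more of these steps. On this step itself 14.2 kcal/mol with the median added gives 17.2 kcal/mol, 0.2 kcal/mol from the 17.0 kcal/mol at B3LYP-D3(BJ)/def2-TZVP: within that allowance.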